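`COC(=O)[C@H:7]1[CH:8]=[CH:9][CH:3]=[CH:4]1`

H7-C7 breaks and H7-C4 forms. That is the whole job as far as single bonds to hydrogen go. I start from `COC(=O)[C@H:7]1[CH:8]=[CH:9][CH:3]=[CH:4]1` and I want to reach `COC(=O)[C:7]1=[CH:8][CH:9]=[CH:3][CH2:4]1`.

Let me place the atoms. C7 carries the ester group and H7. C7 is joined to C8 on one side and to C4 on the other. C4 is therefore a direct ring neighbour of C7, and the hydrogen moves from one ring carbon to the next one. The ring has five carbons: C7, C8, C9, C3, C4.

Now the double bonds. In the reactant they are drawn at C8-C9 and at C3-C4. In the product they are drawn at C7-C8 and at C9-C3. I take them one at a time. C7-C8 rises to a double bond. C8-C9 drops to a single bond. C9-C3 rises to a double bond. C3-C4 drops to a single bond. The count is two bonds to hydrogen and four ring bonds, six changes in the same step. C7 ends with the ester group on a double-bond carbon, and C4 ends as the methylene carbon of the ring.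

The saddle point found for this step has the ester carbonyl group turned s-trans to the forming C7-C8 double bond.

What do I still need? How high is the climb to that saddle point? How much does that number move when the level changes while the geometries stay as they were optimised? And what is the energy of the product side against the reactant side?

I fix the convention before any energy: the level is B3LYP-D3(BJ)/def2-SVP in the gas phase and the energies are given in electronic energy, unless something else is named; a barrier is counted from the reactant at its lowest located minimum.

I begin with the geometry's own level, where the calculation gives a barrier of 21.2 kcal/mol in electronic energy above the reactant at its lowest located minimum at B3LYP-D3(BJ)/def2-SVP in the gas phase. For the two sides of the step it gives a reaction energy in electronic energy between the separate, relaxed molecules of the two sides at B3LYP-D3(BJ)/def2-SVP in the gas phase that comes to -8.3 kcal/mol.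

Next level, single points. Here the calculation gives a barrier of 21.1 kcal/mol in electronic energy above the reactant at its lowest located minimum at M06-2X/def2-TZVP//B3LYP-D3(BJ)/def2-SVP in the gas phase. As for the shift, in electronic energy in the gas phase, the change from B3LYP-D3(BJ)/def2-SVP to M06-2X/def2-TZVP//B3LYP-D3(BJ)/def2-SVP moves the barrier, counted from the reactant at its lowest located minimum, by 0.1 kcal/mol, which counts as about the same. The two sides are then separated by a reaction energy in electronic energy between the separate, relaxed molecules of the two sides at M06-2X/def2-TZVP//B3LYP-D3(BJ)/def2-SVP in the gas phase that comes to -6.8 kcal/mol.

Third level, again single points. The calculation gives a barrier of 22.7 kcal/mol in electronic energy above the reactant at its lowest located minimum at ωB97X-D/6-311+G(d,p)//B3LYP-D3(BJ)/def2-SVP in the gas phase. For the two sides it gives a reaction energy in electronic energy between the separate, relaxed molecules of the two sides at ωB97X-D/6-311+G(d,p)//B3LYP-D3(BJ)/def2-SVP in the gas phase that comes to -7.0 kcal/mol. As for the shift of the climb, in electronic energy in the gas phase, the change from B3LYP-D3(BJ)/def2-SVP to ωB97X-D/6-311+G(d,p)//B3LYP-D3(BJ)/def2-SVP raises the barrier, counted from the reactant at its lowest located minimum, by 1.5 kcal/mol.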